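`C[C:4]#[N+:9][O-:6].C/[CH:7]=[N:1]/C`

What does replacing the hydrogen on C4 with a methyl group do to this reaction?

Let us start with what stays the same. In both reactions the partner is the molecule `C/[CH:7]=[N:1]/C`, with a double bond between C7 and N1. C7 carries a methyl group and a hydrogen, and N1 carries a methyl group. The other molecule has the chain C4, N9, O6 in both reactions, with a triple bond drawn between C4 and N9, a positive charge on N9 and a negative charge on O6. Now read the two reactions as drawn, the methyl member `C[C:4]#[N+:9][O-:6].C/[CH:7]=[N:1]/C>>C[C:4]1=[N:9][O:6][C@@H:7](C)[N:1]1C` and then the hydrogen member `[CH:4]#[N+:9][O-:6].C/[CH:7]=[N:1]/C>>C[C@@H:7]1[O:6][N:9]=[CH:4][N:1]1C`. Two bonds form in each, C4-N1 and O6-C7, and these close a ring of five atoms: C4, N9, O6, C7 and N1. C4-N9 drops to a double bond, and N1-C7 drops to a single bond.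

The one difference is the group on C4: a methyl group in one member, a hydrogen in the other. That group is attached directly to a reacting atom, one that gains a bond in this step. This leaves several open questions. How high is each barrier? How far has each new bond come at the transition state? How evenly do the two new bonds develop? Where does each step end?

Take the barrier to begin with. What follows is electronic energy at ωB97M-V/def2-TZVP on geometries from B3LYP-D3(BJ)/def2-SVP in the gas phase wherever nothing else is named, with each barrier counted from the separated molecules. Going from the hydrogen member to the methyl member lowers the barrier in electronic energy above the separated molecules at ωB97M-V/def2-TZVP//B3LYP-D3(BJ)/def2-SVP in the gas phase by 1.6 kcal/mol, from 13.0 kcal/mol to 11.4 kcal/mol.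

Next, look at the two transition states, where the same five atoms form the ring. The transition state is early in both members. The group stands on C4. The bond to ask about next is therefore C4-N1, and then O6-C7 at the other end of the ring. How far has each one come? By bond order is meant the Wiberg bond order in the IAO basis, at B3LYP-D3(BJ)/def2-SVP. The two members are about the same in the mean share of their change in bond order that the two forming bonds have made, the share of its change in bond order that C4-N1 has made and the share of its change in bond order that O6-C7 has made, all at the transition state.

How evenly do the two new bonds develop? The synchronicity at the transition state of the methyl member, 0.74, is larger than that at the transition state of the hydrogen member, 0.63.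

Now for the end of the step, where the ring is complete. The methyl member comes to a reaction energy of -46.1 kcal/mol in electronic energy between the separate, relaxed molecules of the two sides at ωB97M-V/def2-TZVP//B3LYP-D3(BJ)/def2-SVP in the gas phase for the methyl member. The hydrogen member comes to a reaction energy of -45.1 kcal/mol in electronic energy between the separate, relaxed molecules of the two sides at ωB97M-V/def2-TZVP//B3LYP-D3(BJ)/def2-SVP in the gas phase for the hydrogen member.

Finally, let us return to the barriers, this time with the method behind the geometries. The barrier in electronic energy above the separated molecules at B3LYP-D3(BJ)/def2-SVP in the gas phase for the hydrogen member, 9.1 kcal/mol, is higher than that for the methyl member, 8.0 kcal/mol.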